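The question is how the reaction `C[CH3:4].C[N+:5](C)(CN)[O-:1]>>C[CH2:4][OH:1].C[N:5](C)CN` runs along its path from the reactant end to the product end.

At the reactant end stand the two partners, `C[CH3:4]` and `C[N+:5](C)(CN)[O-:1]`. In the first partner, carbon C4 is bonded to the other carbon and to three hydrogens, one of which is H4. In the second, nitrogen N5 carries two methyl groups, an aminomethyl group and oxygen O1; N5 bears a formal positive charge and O1 a formal negative charge. The product side, `C[CH2:4][OH:1]` and `C[N:5](C)CN`, shows what has to change. C4 and H4 are bonded on the left, and on the right O1 stands between them, bonded to each. N5 keeps its three carbon groups and carries no formal charge on the right, and neither does O1. So O1-H4 forms, C4-O1 forms, N5-O1 breaks and C4-H4 breaks.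

Three things are open. How high is the barrier to this exchange? Where on the path does the transition state lie? And do the bonds change together or one after the other?

For the answer, what follows is electronic energy at B3LYP-D3(BJ)/def2-SVP in the gas phase wherever nothing else is named, with each barrier counted from the complex of the two partners. The bond orders are of Wiberg's kind, in the IAO basis.

The atoms to look at are O1, with its contacts to H4 and C4 and its bond to N5, and the hydrogen H4 on C4. At 2% of the stretch of the path in which the bonds change the electronic energy at B3LYP-D3(BJ)/def2-SVP in the gas phase is 9.0 kcal/mol above the complex of the two partners, with O1-H4 at 1.74 Å (bond order 0.05), C4-O1 at 2.56 Å (0.04), N5-O1 at 1.46 Å (0.97), C4-H4 at 1.09 Å (0.90).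

Now to the place of the transition state on the path. The transition state lies at 70% of the stretch of the path in which the bonds change, and judged by how far the bond changes have come, the transition state is central. For the height of that point, the calculation arrives at a barrier in electronic energy above the complex of the two partners at B3LYP-D3(BJ)/def2-SVP in the gas phase that comes to 46.5 kcal/mol. Beside it stands a barrier in electronic energy above the complex of the two partners at ωB97M-V/def2-TZVP//B3LYP-D3(BJ)/def2-SVP in the gas phase that comes to 55.9 kcal/mol.

The third question turns to oxygen O1, which has one bond to lose and two to gain. Of its bonds, N5-O1 breaks and C4-O1 forms. How do these two run against each other? Along the path the bonds change in one stage, and along the path C4-O1 lags behind N5-O1. In figures, N5-O1 reaches half of its change at 54% of the stretch of the path in which the bonds change, and C4-O1 reaches half of its change at 76% of that stretch.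

The next thing to look at is the same set of four bonds at a point further on the path. At 76% of the stretch of the path in which the bonds change the electronic energy at B3LYP-D3(BJ)/def2-SVP in the gas phase is 45.4 kcal/mol above the complex of the two partners, with O1-H4 at 1.07 Å (bond order 0.63), C4-O1 at 2.07 Å (0.51), N5-O1 at 2.01 Å (0.27), C4-H4 at 1.42 Å (0.26). The point at 76% of that stretch is not the path's end: its energy stands 93.5 kcal/mol above the minimum at the product end of the path. The calculation closes with a -48.1 kcal/mol reaction energy in electronic energy between the minima at the two ends of the path at B3LYP-D3(BJ)/def2-SVP in the gas phase.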